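Look with me at the two molecules before any energy comes in. The small partner is `[CH2:1]=[O+:4][O-:6]`: a methylene carbon, C1, doubly bonded to O4, which carries a formal positive charge, and beyond it O6 with a formal negative charge. The other partner is `O=C1CCC[CH:7]=[C:2]1F`, a six-membered carbon ring with a ketone group. What sits on the reacting atoms there? C2 bears a fluorine and stands directly next to the carbonyl carbon. C7 bears one hydrogen and continues into the chain of methylene groups.

Now the product, `O=C1CCC[C@@H:7]2[O:6][O:4][CH2:1][C@:2]12F`. C1-C2 forms and O6-C7 forms. C1-O4 drops to a single bond, and C2-C7 drops to a single bond as well. You get a five-membered ring holding two oxygens side by side, fused to the old carbocycle. The shape of the transition state is endo.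

How high is the barrier? And what do you mean when you say "the barrier" at all? You need a convention to begin with: unless something else is named, an energy here is an electronic energy at ωB97M-V/def2-TZVP on geometries from B3LYP-D3(BJ)/def2-SVP in the gas phase, and a barrier is counted from the separated molecules. In that convention the saddle point comes with a barrier of -5.0 kcal/mol in electronic energy above the separated molecules at ωB97M-V/def2-TZVP//B3LYP-D3(BJ)/def2-SVP in the gas phase. Read the sign carefully and then keep going, since this is only the start of the ladder.

What does the zero-point energy do? Here going from electronic energy to electronic energy with zero-point energy at B3LYP-D3(BJ)/def2-SVP in the gas phase raises the barrier, counted from the separated molecules, by 1.6 kcal/mol. The result is a barrier of -3.4 kcal/mol in electronic energy with zero-point energy above the separated molecules at ωB97M-V/def2-TZVP//B3LYP-D3(BJ)/def2-SVP in the gas phase.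

Now the next rung of the ladder. You quote there a barrier of -4.0 kcal/mol in enthalpy above the separated molecules at ωB97M-V/def2-TZVP//B3LYP-D3(BJ)/def2-SVP in the gas phase. The enthalpy of activation is the difference in heat content between the saddle point and the starting molecules, thermal contributions of motion included. For our step, going from electronic energy to enthalpy at B3LYP-D3(BJ)/def2-SVP in the gas phase moves the barrier, counted from the separated molecules, by 0.9 kcal/mol, which counts as about the same.

What happens in free energy? Now going from electronic energy to free energy (harmonic, 1 atm) at B3LYP-D3(BJ)/def2-SVP in the gas phase raises the barrier, counted from the separated molecules, by 14.1 kcal/mol. The same saddle point now carries a barrier of 9.1 kcal/mol in free energy (harmonic, 1 atm) above the separated molecules at ωB97M-V/def2-TZVP//B3LYP-D3(BJ)/def2-SVP in the gas phase.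

Does the handling of the low modes matter? With the other treatment the calculation finds a barrier of 9.3 kcal/mol in free energy (low modes after Grimme, 1 atm) above the separated molecules at ωB97M-V/def2-TZVP//B3LYP-D3(BJ)/def2-SVP in the gas phase.

And the standard state? Change it while staying with the treatment after Grimme, and you have a barrier of 7.4 kcal/mol in free energy (low modes after Grimme, 1 M) above the separated molecules at ωB97M-V/def2-TZVP//B3LYP-D3(BJ)/def2-SVP in the gas phase. In the harmonic treatment the same change of standard state leaves you with a barrier of 7.2 kcal/mol in free energy (harmonic, 1 M) above the separated molecules at ωB97M-V/def2-TZVP//B3LYP-D3(BJ)/def2-SVP in the gas phase.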